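Question: how high is the barrier when `C[Si](C)(C)[CH:1]=[N+:8]=[N-:4]` adds to `[CH2:3]=[CH:7]COC` to give `COC[C@H]1CN=N[C@H]1[Si](C)(C)C`, and what does that word mean here?

Read the structures as drawn. C1 carries the trimethylsilyl group and is bonded to N8, which is bonded to the end nitrogen N4. In the alkene, C7 carries the methoxymethyl group and C3 is the methylene end. C1-C7 forms and N4-C3 forms, so a ring closes with the silyl group and the methoxymethyl group on neighbouring ring carbons. C7-C3 drops to a single bond, and so does C1-N8. The reacting atoms at the transition state form a ring of five atoms.

The forecaster reasoned that the alkene has no conjugating group to help the addition. It thought that the methoxymethyl group would do nearly nothing for it. The forecaster argued that the silyl group should make the diazo carbon somewhat less reactive than in an alkyl analogue. Placing the two large groups side by side was expected to add to the climb. For the reaction energy, the forecaster reasoned that trading pi bonds for two new sigma bonds should release much energy, and it expected the neighbouring groups to take some of that back.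

Now the convention: the level is ωB97M-V/def2-TZVP//B3LYP-D3(BJ)/def2-SVP in the gas phase and the energies are given in electronic energy, unless something else is named; a barrier is counted from the separated molecules. The calculation finds an 18.7 kcal/mol barrier in electronic energy above the separated molecules at ωB97M-V/def2-TZVP//B3LYP-D3(BJ)/def2-SVP in the gas phase. On the height of the saddle point: the blind forecast of 18.0 kcal/mol for the barrier in electronic energy above the separated molecules at ωB97M-V/def2-TZVP//B3LYP-D3(BJ)/def2-SVP in the gas phase came out 0.7 kcal/mol too low, which counts as a hit. Across the whole step the computed result is a reaction energy of -32.8 kcal/mol in electronic energy between the separate, relaxed molecules of the two sides at ωB97M-V/def2-TZVP//B3LYP-D3(BJ)/def2-SVP in the gas phase. The blind forecast of -38.0 kcal/mol for the reaction energy in electronic energy between the separate, relaxed molecules of the two sides at ωB97M-V/def2-TZVP//B3LYP-D3(BJ)/def2-SVP in the gas phase came out 5.2 kcal/mol too low.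

The starting point of the count comes next. The two partners form a complex on the way to the saddle point, and from there the same saddle point shows a 23.0 kcal/mol barrier in electronic energy above the complex of the two partners at ωB97M-V/def2-TZVP//B3LYP-D3(BJ)/def2-SVP in the gas phase.

The level of theory is the remaining variable: on the geometries optimised at B3LYP-D3(BJ)/def2-SVP, the saddle point's and those of the minima on both sides, the barrier in electronic energy above the separated molecules in the gas phase comes to 13.2 kcal/mol at B3LYP-D3(BJ)/def2-SVP, 16.3 kcal/mol at PBE0-D3(BJ)/def2-TZVP, 16.7 kcal/mol at ωB97X-D/def2-SVP, 20.7 kcal/mol at ωB97X-D/def2-TZVP and 18.7 kcal/mol at ωB97M-V/def2-TZVP. As shifts against the geometry's own level, set against B3LYP-D3(BJ)/def2-SVP, PBE0-D3(BJ)/def2-TZVP//B3LYP-D3(BJ)/def2-SVP raises the barrier, counted from the separated molecules, by 3.2 kcal/mol, both in electronic energy in the gas phase. Keeping the basis and changing the functional, set against B3LYP-D3(BJ)/def2-SVP, ωB97X-D/def2-SVP//B3LYP-D3(BJ)/def2-SVP raises the barrier, counted from the separated molecules, by 3.5 kcal/mol, both in electronic energy in the gas phase. Finally, set against B3LYP-D3(BJ)/def2-SVP, ωB97X-D/def2-TZVP//B3LYP-D3(BJ)/def2-SVP raises the barrier, counted from the separated molecules, by 7.6 kcal/mol, both in electronic energy in the gas phase.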